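The reactant `[CH2:5]=[CH:3][CH2:2][O:10][c:6]1[cH:9][cH:1][cH:4]cc1C(=O)OC` is a benzene ring that carries two groups side by side. On C6 sits the ether oxygen O10, and O10 holds an allyl chain made of the methylene C2, the middle carbon C3 and the terminal methylene C5. The ring carbon on one side of C6 bears a methyl ester group. The ring carbon on the other side is C9, which carries only a hydrogen, and beyond it come C1 and C4.

What has to happen can be read from the product `[CH2:2]=[CH:3][CH2:5][C@H:9]1[CH:1]=[CH:4]C=C(C(=O)OC)[C:6]1=[O:10]`. C9-C5 forms and O10-C2 breaks. In the drawn structures C6-O10 rises to a double bond and C2-C3 rises to a double bond, while C3-C5 drops to a single bond. C9 ends up with four single bonds and is a stereocentre. The six atoms O10, C6, C9, C5, C3 and C2 make up the ring at the transition state, in the boat shape, and the change at C1-C4 lies outside that ring.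

How would the bond changes be shared out? The forecaster reasoned that the bond from oxygen to the allyl carbon is weak and polarizable. It reasoned that making the new carbon-carbon bond requires disturbing the ring's delocalised electrons. Bond breaking was therefore expected to run ahead of bond making, and the whole change was expected to pass without an intermediate.

How high, and where, would the top be? The forecaster argued that giving up the ring's delocalisation should raise the barrier above that of an open-chain allyl vinyl ether. It thought that the boat arrangement should add a further cost over a chair. The transition state was expected to sit in the middle of the path.

Two conventions come before the numbers: what follows is electronic energy at B3LYP-D3(BJ)/def2-SVP in the gas phase wherever nothing else is named, with each barrier counted from the minimum at the reactant end of the path, and bond orders are Wiberg bond orders in the IAO basis.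

The place to look on the way up is the pair of bonds at the two ends of the allyl chain: at 25% of the stretch of the path in which the bonds change the electronic energy at B3LYP-D3(BJ)/def2-SVP in the gas phase is 27.6 kcal/mol above the minimum at the reactant end of the path, with C9-C5 at 2.58 Å (bond order 0.08), O10-C2 at 1.85 Å (0.61).

Where is the top of the path? In the computed path the transition state lies at 57% of the stretch of the path in which the bonds change. On its location, the blind forecast that the transition state would be central holds: judged by how far the bond changes have come, the transition state is central.

The height of that top comes out as a barrier in electronic energy above the minimum at the reactant end of the path at B3LYP-D3(BJ)/def2-SVP in the gas phase that comes to 36.0 kcal/mol. Beside it stands a barrier in electronic energy above the minimum at the reactant end of the path at ωB97M-V/def2-TZVP//B3LYP-D3(BJ)/def2-SVP in the gas phase that comes to 43.1 kcal/mol. The blind forecast of 36.0 kcal/mol for the barrier in electronic energy above the minimum at the reactant end of the path at B3LYP-D3(BJ)/def2-SVP in the gas phase came out exactly right, which counts as a hit.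

Beyond the top, the same two bonds are again what to watch: at 75% of the stretch of the path in which the bonds change the electronic energy at B3LYP-D3(BJ)/def2-SVP in the gas phase is 33.3 kcal/mol above the minimum at the reactant end of the path, with C9-C5 at 2.03 Å (bond order 0.59), O10-C2 at 2.41 Å (0.09).

Do the two bonds change one after the other? Turning to the sequence: the blind forecast that O10-C2 would change before C9-C5 along the path holds: along the path O10-C2 changes before C9-C5.

There remains the number of stages. The forecast that the path would run in one stage holds: the path has a single stage.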